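Which bonds have to be made and broken in `CC(C)(C)C[C:1][O:4]C.C[SiH3:9]>>CC(C)(C)C[C@@H:1]([O:4]C)[SiH2:9]C`? You make C1-Si9 and C1-H9, and you break Si9-H9. The step drawn here, read from left to right, is an insertion of a singlet carbene into the Si-H bond of a hydrosilane.

What are the two molecules on the left? The carbene is `CC(C)(C)C[C:1][O:4]C`. Its reacting carbon, C1, has only two bonds as drawn: it carries a methoxy group through O4, and a neopentyl group. No hydrogen stands on C1 on this side. Its partner is methylsilane, `C[SiH3:9]`. Here Si9 carries a methyl group and three hydrogens, one of them named H9.

And on the right? You find one molecule, `CC(C)(C)C[C@@H:1]([O:4]C)[SiH2:9]C`. How many bonds does C1 have now? It has four, all of them single, where the left side showed two. H9 has one bond on each side: to Si9 on the left, to C1 on the right. Si9 has four bonds on each side too, and one of its four now runs to C1 in place of H9. Both atoms of the broken bond are therefore attached to the same carbon. Four different groups stand on C1 in the product, and the drawing gives that new stereocentre one definite configuration. Do you see a formal charge anywhere? None is drawn, on either side.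

Throughout this class two molecules become one; a single level serves throughout, B3LYP-D3(BJ)/def2-SVP in the gas phase, for geometries and harmonic frequencies too; each reaction energy is the difference between the separate, relaxed molecules of the two sides: what the product side has, less what the reactant side has; 298.15 K, every species an ideal gas at 1 atm. This step's reaction energy is -71.8 kcal/mol in electronic energy and -55.2 kcal/mol in free energy: a correction of +16.6 kcal/mol. +11.7 kcal/mol is the entropy term by itself: two freely moving molecules have become one, which trades translation and rotation for vibration; beside the entropy term stands +4.9 kcal/mol of zero-point energy and thermal enthalpy. For the 22,021 computed steps of whatever class in which two molecules become one, the largest with 28 non-hydrogen atoms, the corrections have their median at +18.1 kcal/mol; +16.1 kcal/mol to +19.7 kcal/mol holds four in five; for a similar step of a class not counted here: add 18.1 kcal/mol to its electronic reaction energy; margin 2.0 kcal/mol. That margin comes from the classes counted, most of them cycloadditions, and does not hold for every class: many steps that join two molecules add only about 15 kcal/mol. The 39 steps counted for this class have their median correction at +16.8 kcal/mol, and four in five of the corrections lie between +15.1 kcal/mol and +18.3 kcal/mol; this step lies inside that range. For a further step of the class: add 16.8 kcal/mol to its electronic reaction energy to obtain the one in free energy; margin 1.7 kcal/mol, that range's farthest reach from its median; neither margin says how accurate a reaction energy is at this level: each measures the spread of the correction. On this step the coarser rule gives -53.7 kcal/mol against -55.2 kcal/mol computed: 1.5 kcal/mol apart, inside the coarser rule's margin of 2.0 kcal/mol. With the class's median instead, -71.8 kcal/mol plus 16.8 kcal/mol makes -55.0 kcal/mol, 0.2 kcal/mol away from the computed -55.2 kcal/mol, inside the class's margin of 1.7 kcal/mol; on this step the class's rule is the closer of the two.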